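`C[C:4]#[N+:6][CH2-:1].CCC[C:9](C)=[CH2:8]>>CCC[C@@:9]1(C)[CH2:1][N:6]=[C:4](C)[CH2:8]1`

`C[C:4]#[N+:6][CH2-:1].C[C:9](CC#N)=[CH2:8]>>C[C:4]1=[N:6][CH2:1][C@@:9](C)(CC#N)[CH2:8]1`

The two reactions shown share their class: either one, taken from left to right as drawn, is a 1,3-dipolar cycloaddition of a nitrile ylide to an alkene.

The nitrile ylide on the left-hand side is the same in the propyl member and the cyanomethyl member: `C[C:4]#[N+:6][CH2-:1]`, with a methyl group on C4, N6 bearing the formal positive charge, and C1 a methylene end bearing the formal negative charge. Beside it stands an alkene, `CCC[C:9](C)=[CH2:8]` in the propyl member and `C[C:9](CC#N)=[CH2:8]` in the cyanomethyl member. In each alkene C8 is a terminal methylene carbon doubly bonded to C9, and C9 carries a methyl group and the group that varies. The right-hand side is one molecule, `CCC[C@@:9]1(C)[CH2:1][N:6]=[C:4](C)[CH2:8]1` in the propyl member and `C[C:4]1=[N:6][CH2:1][C@@:9](C)(CC#N)[CH2:8]1` in the cyanomethyl member, with a five-membered ring of C1, N6, C4, C8 and C9 and no formal charges. In both reactions two bonds form, C4-C8 and C1-C9, and C8-C9 drops to a single bond. The carbon-nitrogen triple bond of the ylide stands as a double bond in the ring. No link between two atoms is gone. The one group changed is a propyl group in the propyl member and a cyanomethyl group in the cyanomethyl member. It sits on C9, an atom whose bonds change, on both sides; on the right-hand side C9 is a ring atom joined to C1 and C8. Within the cyanomethyl group, a methylene carbon is bonded to C9 and carries the cyano group.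

Which member has the lower, that is the more negative, reaction energy is said only for differences above 1.0 kcal/mol; neither the kind of energy nor the level changes: each number is an electronic reaction energy at B3LYP-D3(BJ)/def2-SVP; reactants and products keep their gas-phase structures, and the solvent model is applied to these in a single-point calculation; one definition serves both members: right-hand side less left-hand side, taken between the separate, relaxed molecules of the two sides.

In the gas phase the propyl member shows a reaction energy of -69.9 kcal/mol, the cyanomethyl member one of -71.8 kcal/mol, so that the cyanomethyl member lies 1.9 kcal/mol lower.

Taken in a conductor-like polarizable continuum model of toluene, the reaction energy is -69.9 kcal/mol in the propyl member's case and -71.8 kcal/mol in the cyanomethyl member's: a difference of 1.9 kcal/mol, and the cyanomethyl member lies lower.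

On paper, the cyanomethyl member's reaction forwards and the propyl member's backwards add up to an exchange, whose energy is the cyanomethyl member's reaction energy less the propyl member's.

The propyl member's reaction energy shifts by 0.0 kcal/mol between the gas phase and the conductor-like model of toluene; the cyanomethyl member's shifts by 0.0 kcal/mol: the difference stays at -1.9 kcal/mol, the same to the tenth.

For 328 counted pairs from 315 reactions of the class, the median shift of a reaction energy is 0.3 kcal/mol in size, the median change of a difference 0.2 kcal/mol; eight in ten differences change by 0.3 kcal/mol or less; 225 pairs can be ranked in the gas phase, and in the conductor-like model of toluene the ranking is unchanged in 220, reversed in none and lost, as too close, in 5; this pair was itself counted for the class.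

If a further pair from the class is to be judged, carry the difference in the gas phase over unchanged; eight times out of ten the difference in the conductor-like model of toluene lies within 0.3 kcal/mol of that; the lower member stays the lower in 220 of 225 pairs that can be ranked; one reaction energy alone shifts by 0.3 kcal/mol in the median, more than the 0.2 kcal/mol of a difference but short of double; whether the continuum model is right in itself, these counts do not say.

The rule holds exactly here: the difference is the same to the tenth at both settings; in the gas phase as in the conductor-like model of toluene, the lower reaction energy belongs to the cyanomethyl member.

How often such an estimate holds was counted on some computed cases of the class; for further cases it may hold less often.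

With the geometries unchanged, a better level, ωB97M-V/def2-TZVP, gives gas-phase reaction energies of -77.1 kcal/mol for the propyl member and -78.8 kcal/mol for the cyanomethyl member.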